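`C[SiH:7](C)[CH2:5][C:4](c1ccc([N+](=O)[O-])cc1)=[O:8]`

One bond has to be made, Si7-O8, and one has to be broken, Si7-C5, and the reaction as drawn lays both out: `C[SiH:7](C)[CH2:5][C:4](c1ccc([N+](=O)[O-])cc1)=[O:8]>>C[SiH:7](C)[O:8][C:4](c1ccc([N+](=O)[O-])cc1)=[CH2:5]`. The step drawn here, read from left to right, is a 1,3-shift of a silyl group from carbon to oxygen. The starting material, `C[SiH:7](C)[CH2:5][C:4](=[O:8])c1ccc([N+](=O)[O-])cc1`, is an aryl ketone with a silicon atom on the carbon next to the carbonyl group. C4 is the carbonyl carbon: it is double-bonded to O8 and single-bonded to C5 and to a carbon of the aryl ring. O8 has C4 as its only neighbour. C5 is a methylene carbon that bears two hydrogens and links C4 to Si7. Si7 carries two methyl groups and one hydrogen, and C5 is its fourth neighbour. The aryl group on C4 is a benzene ring with a nitro group at the para position, opposite the point where C4 is attached. The nitrogen of that group carries a formal positive charge and one of its oxygens a formal negative charge, and the molecule as a whole is neutral. Neither the ring nor the nitro group has a bond that changes in this step. Two further bonds change order: C4-O8 drops to a single bond, and C5-C4 rises to a double bond. The two methyl groups and the hydrogen remain on Si7, and the two hydrogens remain on C5. The product, `[CH2:5]=[C:4]([O:8][SiH:7](C)C)c1ccc([N+](=O)[O-])cc1`, is a silyl enol ether. New in it are the Si7-O8 bond and the C5-C4 double bond: O8 now links C4 to Si7, and C5 is a methylene end bonded to C4 as its only heavy neighbour. B3LYP-D3(BJ)/def2-SVP, gas phase, for energies, geometries and harmonic frequencies alike; in this class one molecule passes through the saddle point, and both barriers count from the reactant at its lowest located minimum. Added here is the change in zero-point energy, the energy that a molecule's vibrations keep even at absolute zero. In electronic energy 33.8 kcal/mol, with zero-point energy 32.8 kcal/mol: this reaction's correction comes to -1.0 kcal/mol. 135 reactions of the class are counted: their median correction is -1.0 kcal/mol, and four of five run from -1.2 kcal/mol to -0.8 kcal/mol. For a further reaction of the class: its electronic barrier less 1.0 kcal/mol, margin 0.2 kcal/mol: enough in at least four of five counted reactions. For this reaction the median correction gives 32.8 kcal/mol, the computed barrier 32.8 kcal/mol: a gap of 0.0 kcal/mol, inside the margin.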